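What is the barrier of the step `CO[B:3](OC)[CH2:8][C:2](c1ccc(Cl)cc1)=[O:9]>>CO[B:3](OC)[O:9][C:2](c1ccc(Cl)cc1)=[CH2:8]`, and how does the quoted number vary with the level of theory?

As drawn, B3 carries two methoxy groups and is bonded to C8, a methylene carbon. C8 is joined to the carbonyl carbon C2, which also bears O9 and a chlorophenyl ring. B3-O9 forms and B3-C8 breaks, while C8-C2 rises to a double bond and C2-O9 drops to a single bond. As drawn, from left to right, this step is a 1,3-shift of boron from carbon to oxygen in an alpha-boryl ketone.

From the structures one would expect the step to release energy, because a boron-oxygen bond should be much stronger than a boron-carbon bond. The forecaster reasoned that this gain would outweigh the cost of trading a carbonyl double bond for a carbon-carbon double bond. For the barrier, the forecaster argued that the two methoxy groups would donate into the empty boron orbital and make boron a poorer acceptor of the O9 lone pair. It judged that the small geometric change should offset this, and that boron should tolerate the bridging geometry. It also expected the aryl ring to support the positive charge developing at C2.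

Energies are given in electronic energy at ωB97M-V/def2-TZVP//B3LYP-D3(BJ)/def2-SVP in the gas phase, unless something else is named, and a barrier is counted from the reactant at its lowest located minimum. For this saddle point the calculation finds a barrier of 25.6 kcal/mol in electronic energy above the reactant at its lowest located minimum at ωB97M-V/def2-TZVP//B3LYP-D3(BJ)/def2-SVP in the gas phase. The blind forecast of 17.0 kcal/mol for the barrier in electronic energy above the reactant at its lowest located minimum at ωB97M-V/def2-TZVP//B3LYP-D3(BJ)/def2-SVP in the gas phase was 8.6 kcal/mol too low.

The same structures can be taken through other levels. On the geometries optimised at B3LYP-D3(BJ)/def2-SVP, the saddle point's and those of the minima on both sides, the barrier in electronic energy above the reactant at its lowest located minimum in the gas phase comes to 27.6 kcal/mol at B3LYP-D3(BJ)/def2-SVP, 25.1 kcal/mol at M06-2X/6-31G(d), 24.8 kcal/mol at M06-2X/def2-TZVP and 25.6 kcal/mol at ωB97M-V/def2-TZVP. Read as a shift against the level of the geometry, going from B3LYP-D3(BJ)/def2-SVP to M06-2X/6-31G(d)//B3LYP-D3(BJ)/def2-SVP, in electronic energy in the gas phase, lowers the barrier, counted from the reactant at its lowest located minimum, by 2.5 kcal/mol. Likewise, going from B3LYP-D3(BJ)/def2-SVP to M06-2X/def2-TZVP//B3LYP-D3(BJ)/def2-SVP, in electronic energy in the gas phase, lowers the barrier, counted from the reactant at its lowest located minimum, by 2.8 kcal/mol.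

Where does the step lead? The step has a reaction energy in electronic energy between the minima at the two ends of the path at ωB97M-V/def2-TZVP//B3LYP-D3(BJ)/def2-SVP in the gas phase that comes to -8.0 kcal/mol. It has a reaction energy in electronic energy between the minima at the two ends of the path at B3LYP-D3(BJ)/def2-SVP in the gas phase that comes to -8.8 kcal/mol. It also has a reaction energy in electronic energy between the separate, relaxed molecules of the two sides at ωB97M-V/def2-TZVP//B3LYP-D3(BJ)/def2-SVP in the gas phase that comes to -9.4 kcal/mol. The blind forecast of -14.0 kcal/mol for the reaction energy in electronic energy between the separate, relaxed molecules of the two sides at ωB97M-V/def2-TZVP//B3LYP-D3(BJ)/def2-SVP in the gas phase was 4.6 kcal/mol too low.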